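In `Fc1ccccc1[C:5]#[N+:6][S-:2].C[CH:9]=[CH2:8]>>C[C@H:9]1[S:2][N:6]=[C:5](c2ccccc2F)[CH2:8]1`, an ortho-fluorophenyl ring stands on C5 of one reactant and a methyl group on C9 of the other. The step drawn here, read from left to right, is a 1,3-dipolar cycloaddition of a nitrile sulfide to an alkene. The nitrile sulfide `Fc1ccccc1[C:5]#[N+:6][S-:2]` holds a chain of three heavy atoms, C5, N6 and S2, with a triple bond between C5 and N6 and a single bond between N6 and S2. Two of these atoms carry formal charges: plus on N6 and minus on S2. C5 bears no hydrogen, and its one substituent is the aryl ring, whose fluorine lies on the ring carbon next to the one attached to C5. The alkene `[CH2:8]=[CH:9]C` is propene. Its double bond joins C8, a methylene end with two hydrogens, to C9, which carries one hydrogen and the methyl group. The two ends of the chain, C5 and S2, are the atoms that bond to the alkene carbons. Two bonds form, and none breaks. C5-C8 joins the aryl-bearing carbon to the methylene end, and S2-C9 joins the sulfur to the methyl-bearing carbon. C8-C9 drops to a single bond, and C5-N6, triple in the nitrile sulfide, is drawn double in the product `C[C@@H:9]1[CH2:8][C:5](c2ccccc2F)=[N:6][S:2]1`. New in that product is a five-membered ring of S2, N6, C5, C8 and C9, which keeps the sulfur-nitrogen bond and carries no formal charges. C9 is now a stereocentre, drawn with one configuration. Geometries from B3LYP-D3(BJ)/def2-SVP; on them electronic energies in the gas phase, barriers from the separated molecules. The barrier of this step: 13.2 kcal/mol at B3LYP/def2-SVP; 5.4 kcal/mol at B3LYP-D3(BJ)/def2-SVP; the move, -7.8 kcal/mol. The class's own record, 453 steps computed alike: a median move of -9.6 kcal/mol, eight of ten from -11.5 kcal/mol to -7.5 kcal/mol: this step lies inside that span. For a next step of this class computed alike: add the class's median to the barrier at B3LYP/def2-SVP and allow for 2.1 kcal/mol: so near the sum came to the barrier at B3LYP-D3(BJ)/def2-SVP in eight of ten or more of these steps. Held against this step: the sum, 3.6 kcal/mol, lies 1.8 kcal/mol from the barrier at B3LYP-D3(BJ)/def2-SVP, 5.4 kcal/mol: inside the allowance.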